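Student: Which number is "the barrier" of this step?

Tutor: In `FC(F)(F)[C:9](=[CH2:8])[CH-:3][N+:2]#[C:5]c1ccco1>>FC(F)(F)[C:9]1=[CH:3][N:2]=[C:5](c2ccco2)[CH2:8]1` the bond to be made is C5-C8, and no bond breaks. Around it the drawn bonds rearrange: C3-C9 rises to a double bond, C9-C8 drops to a single bond, and C5-N2 drops from a triple to a double bond. The formal charges on C3 and N2 disappear. The product is a neutral five-membered ring that carries the trifluoromethyl group and the furan ring. The step drawn here, read from left to right, is a 1,5-electrocyclisation of a C-vinyl nitrile ylide.

So three questions are open. How high is the saddle point on the way to that ring? Which kind of energy does the height refer to? From which starting point is it counted?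

Let us fix a convention for the moment: unless the sentence names something else, read every energy as electronic energy at ωB97M-V/def2-TZVP on geometries from B3LYP-D3(BJ)/def2-SVP in the gas phase and every barrier as measured from the reactant at its lowest located minimum. The bare electronic energy then gives a barrier that comes to 8.8 kcal/mol above the reactant at its lowest located minimum, in electronic energy at ωB97M-V/def2-TZVP//B3LYP-D3(BJ)/def2-SVP in the gas phase.

Now walk through the kinds of energy, one at a time. Zero-point energy comes in next, and the step shows a barrier that comes to 8.5 kcal/mol above the reactant at its lowest located minimum, in electronic energy with zero-point energy at ωB97M-V/def2-TZVP//B3LYP-D3(BJ)/def2-SVP in the gas phase. Turning to enthalpy, the saddle point stands at a barrier that comes to 8.0 kcal/mol above the reactant at its lowest located minimum, in enthalpy at ωB97M-V/def2-TZVP//B3LYP-D3(BJ)/def2-SVP in the gas phase. Seen from the lower level of the ladder's start, going from electronic energy to enthalpy at B3LYP-D3(BJ)/def2-SVP in the gas phase moves the barrier, counted from the reactant at its lowest located minimum, by 0.8 kcal/mol: the two values count as about the same.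

Free energy is the next kind, and the harmonic treatment gives a barrier that comes to 9.1 kcal/mol above the reactant at its lowest located minimum, in free energy (harmonic, 1 atm) at ωB97M-V/def2-TZVP//B3LYP-D3(BJ)/def2-SVP in the gas phase. Treating the low modes after Grimme, the calculation arrives at a barrier that comes to 8.9 kcal/mol above the reactant at its lowest located minimum, in free energy (low modes after Grimme, 1 atm) at ωB97M-V/def2-TZVP//B3LYP-D3(BJ)/def2-SVP in the gas phase.

Both of those free energies are quoted at a standard pressure. The standard state of a free energy for a dissolved species is a fixed reference concentration of that species, and the value refers to it. With that standard state, the harmonic treatment stands at a barrier that comes to 9.1 kcal/mol above the reactant at its lowest located minimum, in free energy (harmonic, 1 M) at ωB97M-V/def2-TZVP//B3LYP-D3(BJ)/def2-SVP in the gas phase. The treatment after Grimme stands at a barrier that comes to 8.9 kcal/mol above the reactant at its lowest located minimum, in free energy (low modes after Grimme, 1 M) at ωB97M-V/def2-TZVP//B3LYP-D3(BJ)/def2-SVP in the gas phase.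

Where else can the count begin? This path has a starting point of its own, and from it the climb is a barrier that comes to 9.3 kcal/mol above the minimum at the reactant end of the path, in electronic energy at ωB97M-V/def2-TZVP//B3LYP-D3(BJ)/def2-SVP in the gas phase.

And where does the step lead? The step has a reaction energy of -51.4 kcal/mol between the minima at the two ends of the path, in electronic energy at ωB97M-V/def2-TZVP//B3LYP-D3(BJ)/def2-SVP in the gas phase. The calculation also has a reaction energy of -43.5 kcal/mol between the minima at the two ends of the path, in electronic energy at B3LYP-D3(BJ)/def2-SVP in the gas phase.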